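`C#C[C:3](C)([OH:7])[CH3:4].O=[C:5]=[O:8]`

C3 of the tertiary alcohol bears an ethynyl group, an unlabelled methyl group, the methyl carbon C4 and the hydroxyl oxygen O7, which carries H7 and is the only oxygen in that molecule; in the partner, carbon dioxide, C5 has a double bond to O8 and another to an unlabelled oxygen: `C#C[C:3](C)([OH:7])[CH3:4].O=[C:5]=[O:8]>>O=[C:5]([OH:8])[CH3:4].C#C[C:3](C)=[O:7]`.

In this step, as in every member of its class, a carbon-carbon bond forms, a hydrogen-oxygen bond forms, a carbon-carbon bond breaks, a hydrogen-oxygen bond breaks, a carbon-oxygen single bond becomes a double bond and a carbon-oxygen double bond becomes a single bond; the members are steps that start from two molecules, all from a public data set and recomputed here. For the class it counts which bonds change and which of them share an atom, nothing else in the molecules; no member has more than 10 non-hydrogen atoms.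

Where does the methyl group end up? C4-C3 breaks and C4-C5 forms. The methyl group C4 passes from C3 to C5, the central carbon of carbon dioxide.

Where does the hydrogen end up? H7-O7 breaks and O8-H7 forms. H7 passes from the alcohol's oxygen to an oxygen of carbon dioxide. At the saddle point the reacting atoms form a ring of six atoms.

What becomes of the two carbon-oxygen bonds? C3-O7 rises to a double bond, and C5-O8 drops to a single bond.

What is new in the products? One is acetic acid, in which C5 now bears the methyl group, a hydroxyl group and a carbonyl oxygen. The other is a ketone, in which C3 now bears the carbonyl oxygen O7 beside the ethynyl group and its remaining methyl group.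

On geometries from B3LYP-D3(BJ)/def2-SVP throughout: electronic energies in the gas phase, with barriers from the separated molecules.

Between M06-2X/def2-TZVP and ωB97M-V/def2-TZVP this step's barrier moves by +0.7 kcal/mol: from 77.9 kcal/mol to 78.6 kcal/mol. That move has a median of +1.4 kcal/mol in its class (119 steps computed alike) and runs from -0.2 kcal/mol to +2.2 kcal/mol in eight of ten: this step lies inside that span.

The class moves by +1.4 kcal/mol in the median, by less than its allowance; on a single step the median may help or not; the barrier at ωB97M-V/def2-TZVP of a next step computed alike is estimated by its barrier at M06-2X/def2-TZVP with the class's median added, give or take 1.6 kcal/mol: the sum lay that near in eight of ten or more of the steps counted. Taken as it is, this step's barrier at M06-2X/def2-TZVP misses the one at ωB97M-V/def2-TZVP by 0.7 kcal/mol; with the median added it reads 79.3 kcal/mol and misses by 0.7 kcal/mol: within the allowance. This step belongs to the 119 steps counted.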